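Notes to self, reading the drawing `[N-:8]=[N+:4]=[O:7].O=C(Oc1ccccc1)[CH:2]=[CH2:6]>>O=C(Oc1ccccc1)[C@H:2]1[N:8]=[N:4][O:7][CH2:6]1`: C2 carries one hydrogen and the ester group, whose carbonyl carbon is bonded straight to C2 and whose single-bonded oxygen holds a phenyl ring. C6, next door, is a bare methylene end with two hydrogens and no substituent. That alkene partner is phenyl acrylate, with C6-C2 as its double bond. At the transition state the carbonyl oxygen of the ester group is s-cis, on the same side of its bond to C2 as the double bond C6-C2. The other molecule is nitrous oxide, a chain of three atoms: N8 at one end with the formal negative charge, N4 in the middle with the formal positive charge, and O7 at the other end, neutral and double-bonded to N4. In this one step O7-C6 forms at the methylene end and N8-C2 forms at the ester-bearing carbon, while C6-C2 drops to a single bond and O7-N4 drops to a single bond. What is new in the product is an uncharged ring of five atoms, in which C2 now bears a nitrogen and C6 an oxygen.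

The numbers of 33 reactions of our own computing, each, as drawn, a 1,3-dipolar cycloaddition of nitrous oxide to an alkene, stand together on a card (a summary in numbers, counted over reactions of one class) of this reaction's class; all of them pair nitrous oxide with N-allylmaleimide, or a monosubstituted or 1,1-disubstituted alkene; where a reaction has more than one path, the card counts the one that bonds the substituted carbon of the alkene to the nitrogen end of the dipole. The setting: electronic energy, ωB97M-V/def2-TZVP//B3LYP-D3(BJ)/def2-SVP, the gas phase; a barrier is measured from the separated molecules. The card's barriers: median 28.8 kcal/mol; eight in ten from 27.2 kcal/mol to 31.8 kcal/mol. With each member left out in turn, the median of the others misses its barrier by 1.6 kcal/mol on the mean and comes within two kcal/mol for 73% of them. The other members' median gives this reaction 28.8 kcal/mol. The barrier that the calculation finds for this reaction is 26.7 kcal/mol. The range of eight in ten of the card's barriers has this one under its lower end. By 2.1 kcal/mol the estimate is too high: a miss larger than the card's mean error, 1.6 kcal/mol. At the saddle point, for O7-C6 the card's middle eight tenths run from 1.97 Å to 2.07 Å, the card's estimate is 2.02 Å, the calculated length 1.96 Å; for N8-C2 the card's middle eight tenths run from 2.02 Å to 2.07 Å, the card's estimate is 2.05 Å, the calculated length 2.06 Å.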